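What happens to the atoms in this step, and which bonds are involved?

Start from the drawing, where every reacting atom carries its label: `CC(C)(C)[CH2:2][C:4](=O)[CH:9]=[N+:7]=[N-:1]>>CC(C)(C)[CH2:2][CH:9]=[C:4]=O.[N:7]#[N:1]`.

The step drawn here, read from left to right, is a Wolff rearrangement.

On the left stands a single molecule, an open-chain diazo ketone. Its carbonyl carbon, C4, is bonded to the methylene carbon C2 and to C9. C2 bears a tert-butyl group, and C9 bears one hydrogen and the diazo group. In that diazo group, C9 is bonded to N7, which carries a formal positive charge, and N7 is bonded to the terminal atom N1, which carries a formal negative charge.

On the right stand two molecules. One is a ketene, in which C4 is doubly bonded to its oxygen and also to C9. The other is dinitrogen, made up of N7 and N1. Neither molecule carries a formal charge.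

Now compare the two sides bond by bond. C2-C9 is a new bond, so the methylene carbon now sits on C9. C2-C4 breaks. C9-N7 breaks as well, and this is the bond that separates dinitrogen from the organic fragment. C4-C9, drawn single on the left, rises to a double bond. N7-N1, drawn double on the left, is a triple bond on the right.

Both reaction energies are taken between the separate, relaxed molecules of the two sides, the reactant side's energy being taken off the product side's; in this class one molecule becomes two; a single level serves throughout, B3LYP-D3(BJ)/def2-SVP in the gas phase, for geometries and harmonic frequencies too; each species counts as an ideal gas at 1 atm, 298.15 K.

For this step the calculation gives a reaction energy of -22.1 kcal/mol in electronic energy and of -34.8 kcal/mol in free energy: its correction is -12.7 kcal/mol.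

-10.7 kcal/mol is the entropy term by itself: splitting one molecule into two trades vibration for translation and rotation; beside the entropy term stands -2.0 kcal/mol of zero-point energy and thermal enthalpy.

For the 8,144 computed steps of whatever class in which one molecule becomes two, the largest with 24 non-hydrogen atoms, around a median of -15.1 kcal/mol, four in five of the corrections lie from -17.1 kcal/mol to -13.3 kcal/mol; where no class is known, take 15.1 kcal/mol off the electronic reaction energy and keep a margin of 2.0 kcal/mol. That margin comes from the steps counted, most of which lose a small molecule, and does not hold for every class: many steps that split a molecule take off about 18 kcal/mol.

Counting this class alone, 110 steps give a median correction of -12.7 kcal/mol, four in five between -13.3 kcal/mol and -12.1 kcal/mol; this step lies inside that range.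

For a further step of the class: take 12.7 kcal/mol off its electronic reaction energy to obtain the one in free energy; margin 0.6 kcal/mol, that range's farthest reach from its median; the margins told here describe the correction's spread, not the reaction energy's accuracy.

Here the rule by the count of molecules yields -37.2 kcal/mol and the calculation -34.8 kcal/mol: a gap of 2.4 kcal/mol, outside that rule's margin of 2.0 kcal/mol.

The class's rule on this step: -22.1 kcal/mol less 12.7 kcal/mol gives -34.8 kcal/mol, which is the computed value to the tenth; here the class's rule comes nearer. This step's electronic reaction energy is better taken from ωB97M-V/def2-TZVP, which on the same geometries gives -33.5 kcal/mol.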